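Look at the drawing with me: `C/[C:1](c1ccc(cc1)F)=[NH+:5]\c1scc2c(nn(c(c12)=O)C1CCCCC1)C.[nH:3]1cc[cH:8][c:2]1C.c1cc(OP([O-])(=O)Oc2ccccc2)ccc1>>c12c(c(C)nn(c1=O)C1CCCCC1)csc2[NH:5][C@:1](C)(c1ccc(F)cc1)[C@H:8]1[C:2](C)=[NH+:3]C=C1.O(c1ccccc1)P([O-])(Oc1ccccc1)=O`

What sits around the reacting atoms? In the substrate, C1 carries a methyl group and a phenyl ring bearing fluorine, and it is double-bonded to N5. N5 bears one hydrogen and the positive charge, and it is joined to a ring carbon that is bonded to sulfur. In the pyrrole, C8 carries a hydrogen and sits next to C2, which carries the methyl group. C2 is bonded to N3, and N3 carries H3. The diphenyl phosphate, with its negative charge, is drawn the same on both sides.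

In kind, the step is an addition of an indole or pyrrole to an iminium ion, with a phosphate beside both.

Which bonds change in the drawing? One bond forms, C1-C8, and none breaks. C1-N5 falls to a single bond, C8-C2 becomes a single bond, and C2-N3 rises to a double bond. H3 stays on N3 in the product.

So what do you ask next? How far has each of these bonds changed at the saddle point, how high is the barrier, and where does the step finish?

GFN2-xTB provided the bond orders, of Wiberg's kind. Take the new bond: the transition state has C1-C8 measuring 2.12 Å at the transition state, with a bond order of 0.34 for C1-C8. For comparison, the product side has C1-C8 of length 1.58 Å at the product end of the path.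

What about the carbon-nitrogen double bond of the substrate? The saddle point shows a bond order of 1.30 for C1-N5 at the transition state. And inside the pyrrole ring? There the saddle point shows a bond order of 1.25 for C8-C2 and a bond order of 1.42 for C2-N3. What of N3-H3, drawn single on both sides? The saddle point carries a bond order of 0.79 for N3-H3.

Now to the energies. The zero is the reactant-side minimum, in gas-phase free energy (1 atm, 298 K, Grimme's treatment of low modes), if nothing else is said; in that minimum the molecules lie together as one complex. The source of both energies and geometries is OrbMol v2, which is a neural network potential.

How high is the climb? The step has a barrier of 13.3 kcal/mol. And where does it finish? The step comes with a 4.6 kcal/mol reaction energy, between the path's two minima, where the products remain together as an ion pair. The path began from one starting conformer. The potential approximates ωB97M-V with def2-TZVPD. The energy of the saddle point was raised by four tenths of a kcal/mol, to agree with DFT on similar steps.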